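The triple bond of the alkyne `C[C:4]#[C:8]COC` has two unlike ends: C4 carries a methyl group, and C8 carries a methoxymethyl group, in which a methylene unit links C8 to the oxygen of a methyl ether. Of the two groups, the methyl group is the lighter and the methoxymethyl group the heavier. Its partner `O=[C:2]=[C:7](Cl)Cl` is a chain of oxygen and two carbons joined by double bonds: the carbonyl carbon C2 is doubly bonded to oxygen on one side and to C7 on the other, and C7 carries two chlorine atoms. C2 and C7 can pair with C4 and C8 in two ways.

The lighter-group carbon to carbonyl carbon path joins the carbon bearing the methyl group to the carbonyl carbon: `O=[C:2]=[C:7](Cl)Cl.COC[C:8]#[C:4]C>>COC[C:8]1=[C:4](C)[C:2](=O)[C:7]1(Cl)Cl`. Here C2-C4 and C7-C8 form, and the product is `COCC1=C(C)C(=O)C1(Cl)Cl`, with the carbonyl carbon bonded to the methyl-bearing ring carbon and the dichlorinated carbon bonded to the ring carbon that holds the methoxymethyl group. The heavier-group carbon to carbonyl carbon path joins the carbon bearing the methoxymethyl group to the carbonyl carbon: `O=[C:2]=[C:7](Cl)Cl.COC[C:8]#[C:4]C>>COC[C:8]1=[C:4](C)[C:7](Cl)(Cl)[C:2]1=O`. Here C2-C8 and C7-C4 form, and the product is `COC[C:8]1=[C:4](C)[C:7](Cl)(Cl)[C:2]1=O`, with the carbonyl carbon bonded to the ring carbon that holds the methoxymethyl group and the dichlorinated carbon bonded to the methyl-bearing one. Each product holds a four-membered ring with one carbon-carbon double bond in it. On either path C7-C2 drops to a single bond, and C4-C8, drawn as a triple bond in the alkyne, is drawn as a double bond in the product. The two routes share their starting structures and differ in which end of the alkyne meets which end of the partner.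

By bond order is meant the Wiberg bond order in the IAO basis, by charge the IAO charge, at B3LYP-D3(BJ)/def2-SVP. How high is the barrier on each path? What reaction energy goes with each? At each transition state, which of the two forming bonds has come further, and what charges do the two alkyne carbons carry?

For the energies, here the level is ωB97M-V/def2-TZVP//B3LYP-D3(BJ)/def2-SVP in the gas phase, energies are told in electronic energy and a barrier is measured from the separated molecules, save where something else is named. In the calculation, the barrier in electronic energy above the separated molecules at ωB97M-V/def2-TZVP//B3LYP-D3(BJ)/def2-SVP in the gas phase on the heavier-group carbon to carbonyl carbon path, 11.7 kcal/mol, and that on the lighter-group carbon to carbonyl carbon path, 11.7 kcal/mol, are about the same. Set against each other, the barrier in electronic energy above the separated molecules at ωB97M-V/def2-TZVP//B3LYP-D3(BJ)/def2-SVP in the gas phase of the lighter-group carbon to carbonyl carbon path and that of the heavier-group carbon to carbonyl carbon path lie 0.0 kcal/mol apart, which counts as about the same. Between the two routes, the lighter-group carbon to carbonyl carbon path and the heavier-group carbon to carbonyl carbon path lie too close to name a winner. Turning to the two sides of each reaction, the reaction energy in electronic energy between the separate, relaxed molecules of the two sides at ωB97M-V/def2-TZVP//B3LYP-D3(BJ)/def2-SVP in the gas phase on the heavier-group carbon to carbonyl carbon path, -59.4 kcal/mol, and that on the lighter-group carbon to carbonyl carbon path, -59.0 kcal/mol, are about the same.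

The next questions concern the transition states themselves. The transition state is early in both paths. The two paths are about the same in the mean share of their change in bond order that the two forming bonds have made, the charge on C7, the charge on C2 and the synchronicity, all at the transition state. Of the two forming bonds on each path, which has come further? On the one side, C2-C4 is further along than C7-C8 at the transition state of the lighter-group carbon to carbonyl carbon path. On the other, at the transition state of the heavier-group carbon to carbonyl carbon path, C2-C8 is further along than C7-C4.

Charges on the alkyne carbons are the next thing to read. The calculation has 0.07 e on C8 at the transition state of the lighter-group carbon to carbonyl carbon path beside 0.02 e on C4. The other path shows -0.04 e on C8 at the transition state of the heavier-group carbon to carbonyl carbon path beside 0.10 e on C4. One further pair of barriers remains to be set side by side, and the barrier in electronic energy above the separated molecules at B3LYP-D3(BJ)/def2-SVP in the gas phase on the heavier-group carbon to carbonyl carbon path, 5.7 kcal/mol, and that on the lighter-group carbon to carbonyl carbon path, 5.3 kcal/mol, are about the same.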